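Notes to self on the hydrogen shift in `CN1CC1(C)C`. What the forecaster could see: the two drawn structures, the list of bonds that change, and the question being asked. What it could not see: any energy, any length, any geometry from the calculation.

The structures themselves are quick to read. The whole step is `CC1(C)[N:6](C)[CH2:2]1>>CC1(C)[NH+:6](C)[CH-:2]1`. The ring has three atoms, and C2 and N6 are neighbours in it. H2 starts on C2 and ends on N6. C2-H2 breaks. N6-H2 forms. Nothing else in the drawing changes, and the ring stays closed. The product `C[NH+:6]1[CH-:2]C1(C)C` carries a formal positive charge on N6 and a formal negative charge on C2. C2, H2 and N6 make up a ring of three reacting atoms at the transition state.

Now the forecast. The forecaster reasoned that separating charge inside a small neutral molecule should be costly with no surroundings to help. It expected the product to lie high above the reactant. It thought the negative carbon would get no support from the neighbouring carbon with its two methyl groups. The forecaster argued that the barrier would have to reach at least that product height. It also pictured H2 bridging two atoms that are already bonded to each other, and it expected that cramped arrangement to add to the cost. The forecaster concluded that a step this costly should have a transition state resembling the product. It expected the bond from C2 to H2 to be stretched and the bond from N6 to H2 to be close to made.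

On to the calculation. For the geometry at the saddle point it gives 1.16 Å for N6-H2 and 1.40 Å for C2-H2 at the transition state. For reference, the ends of the path show C2-H2 at 1.10 Å at the reactant end of the path and N6-H2 at 1.02 Å at the product end of the path. The saddle point has a single imaginary frequency of 1172i cm-1, and the path has a single stage.

A convention for what comes next: charges are IAO charges and bond orders are Wiberg bond orders in the IAO basis, at B3LYP-D3(BJ)/def2-SVP. The calculation gives an N6-H2 bond order of 0.53 at the transition state and a C2-H2 bond order of 0.37. As an average, the two forming and breaking bonds have made 60% of their change in bond order on average. The charge on the carbon goes from -0.18 e on C2 at the reactant end of the path to -0.38 e on C2 at the transition state.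

Then the energies, and the convention for them: energies are given in electronic energy at ωB97M-V/def2-TZVP//B3LYP-D3(BJ)/def2-SVP in the gas phase, unless something else is named, and a barrier is counted from the minimum at the reactant end of the path. The calculation gives a 66.7 kcal/mol barrier in electronic energy above the minimum at the reactant end of the path at ωB97M-V/def2-TZVP//B3LYP-D3(BJ)/def2-SVP in the gas phase. For the far end of the path it gives a reaction energy of 49.1 kcal/mol in electronic energy between the minima at the two ends of the path at ωB97M-V/def2-TZVP//B3LYP-D3(BJ)/def2-SVP in the gas phase. Checking the methods against each other, the same saddle point gives a barrier in electronic energy above the minimum at the reactant end of the path in the gas phase of 68.0 kcal/mol at B3LYP-D3(BJ)/def2-SVP, 68.7 kcal/mol at M06-2X/def2-TZVP and 66.7 kcal/mol at ωB97M-V/def2-TZVP.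

Verdicts, item by item. On the barrier: the blind forecast of 68.0 kcal/mol for the barrier in electronic energy above the minimum at the reactant end of the path at ωB97M-V/def2-TZVP//B3LYP-D3(BJ)/def2-SVP in the gas phase came out 1.3 kcal/mol too high, which counts as a hit. On the position of the saddle point: the blind forecast that the transition state would be late holds: the transition state is late. On the forming bond: the blind forecast of 1.28 Å for N6-H2 at the transition state came out 0.12 Å too long, which counts as a hit. On the breaking bond: the forecast of 1.38 Å for C2-H2 came out 0.02 Å too short, which counts as a hit.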